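The first thing to strike the eye in `C1CC1[N+:9](=[CH2:7])[O-:1].C[C:8]#[C:6]c1c(F)c(F)c(F)c(F)c1F>>C[C:8]1=[C:6](c2c(F)c(F)c(F)c(F)c2F)[CH2:7][N:9](C2CC2)[O:1]1` is the ring with five fluorine atoms on the triple bond. As drawn, from left to right, this step is a 1,3-dipolar cycloaddition of a nitrone to an alkyne. Partner A is `[CH2:7]=[N+:9]([O-:1])C1CC1`, which bears O1, C7 and N9, and partner B is `C[C:8]#[C:6]c1c(F)c(F)c(F)c(F)c1F`, which bears C6 and C8. In the product O1 is bonded to C8 and C7 is bonded to C6, and a five-membered ring closes around N9. The bond C7-N9 drops to a single bond, and the triple bond between C6 and C8 appears as a double bond. The cyclopropyl group stays on N9, the methyl group stays on C8, and the fluorinated ring stays on C6.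

The forecaster reasoned that the fluorinated ring should make the alkyne electron-poor and should lower its empty orbital. The forecaster reasoned that conjugation with the ring should push density toward C6 and leave the largest coefficient of that orbital on C8. The forecaster expected the largest coefficient of the filled orbital of the nitrone on O1. It concluded that the interaction of O1 with C8 should dominate and that O1-C8 should be the shorter of the two forming bonds at the transition state. It expected C7-C6 to be the longer one. The forecaster thought that the cyclopropyl group should raise the filled orbital slightly. It thought that the methyl group should slightly counteract the fluorinated ring. The forecaster reasoned that the alkyne should lose its linearity on the way up, and that this should keep the barrier from being low. The forecaster pictured the two forming distances as still long at the saddle point and the alkyne as only partly bent. It concluded that the transition state of this exothermic step would be early.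

The optimised saddle point has a single imaginary frequency of 373i cm-1, and the path has a single stage. Its reacting atoms form a ring of five atoms. Between the two carbon termini the structure has C7-C6 at 2.22 Å at the transition state. The forecast of 2.45 Å for C7-C6 came out 0.23 Å too long. Across the oxygen side of the ring stands O1-C8 at 2.07 Å. The forecast of 2.15 Å for O1-C8 came out 0.08 Å too long, which counts as a hit. The path ends with C7-C6 at 1.52 Å at the product end of the path and O1-C8 at 1.36 Å. The motion over the saddle point divides between the two contacts: C7-C6 makes up 61% of the stretching of the two forming bonds in the imaginary mode, and O1-C8 makes up 39% of the stretching of the two forming bonds in the imaginary mode.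

The next question is how far the bonds have come. By bond order is meant the Wiberg bond order in the IAO basis, by charge the IAO charge, at B3LYP-D3(BJ)/def2-SVP. The two new bonds show a C7-C6 bond order of 0.32 at the transition state and an O1-C8 bond order of 0.33. The bonds of the two partners stand at a C7-N9 bond order of 1.41, a C6-C8 bond order of 2.34 and an N9-O1 bond order of 1.21. Set against the whole path, C7-C6 stands at 33% of its change in bond order, and O1-C8 stands at 30% of its change in bond order. On average the two forming bonds stand at 31% of their change in bond order. The blind forecast that the transition state would be early holds: the saddle point is early.

Charge crosses between the molecules at this point: partner A has given up 0.07 e of charge at the transition state, and partner B has taken up 0.07 e of charge at the transition state. Atom by atom on partner A, the path opens with O1 with a charge of -0.52 e at the reactant end of the path and C7 with a charge of -0.26 e, and the saddle point brings O1 with a charge of -0.44 e at the transition state and C7 with a charge of -0.18 e. On partner B the path opens with C6 with a charge of -0.09 e at the reactant end of the path and C8 with a charge of 0.03 e, and the saddle point brings C6 with a charge of -0.14 e at the transition state and C8 with a charge of 0.07 e.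

What remains is the energy of the step. Energies are given in electronic energy at ωB97M-V/def2-TZVP//B3LYP-D3(BJ)/def2-SVP in the gas phase and a barrier is counted from the complex of the two partners, unless something else is named. The step comes with a reaction energy that comes to -42.9 kcal/mol in electronic energy between the minima at the two ends of the path at ωB97M-V/def2-TZVP//B3LYP-D3(BJ)/def2-SVP in the gas phase. For the climb to the saddle point, with the saddle point and the minima on both sides kept as optimised at B3LYP-D3(BJ)/def2-SVP, the barrier in electronic energy above the complex of the two partners in the gas phase comes to 16.1 kcal/mol at B3LYP-D3(BJ)/def2-SVP, 18.3 kcal/mol at B3LYP-D3(BJ)/def2-TZVP, 18.6 kcal/mol at M06-2X/6-311+G(d,p), 20.4 kcal/mol at ωB97X-D/def2-TZVP and 18.4 kcal/mol at ωB97M-V/def2-TZVP. The blind forecast of 16.5 kcal/mol for the barrier in electronic energy above the complex of the two partners at ωB97M-V/def2-TZVP//B3LYP-D3(BJ)/def2-SVP in the gas phase came out 1.9 kcal/mol too low, which counts as a hit.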